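On the drawing `COC[C:6](=[CH2:8])[N-:2][N+:7]#[C:9]c1ccccc1>>COC[C:6]1=[N:2][N:7]=[C:9](c2ccccc2)[CH2:8]1`, a phenyl ring sits on C9 and a methoxymethyl group sits on C6. C8, the other end of the carbon-carbon double bond at C6, is a bare methylene end with two hydrogens and no group of its own. C6 is joined to N2, which carries a formal negative charge. N2 is joined to N7, which carries a formal positive charge, and N7 is tied to C9 by a triple bond. The reactant is an open chain of five atoms in a row, C8, C6, N2, N7 and C9, with a charged pair of nitrogens in its middle. The two ends of this chain meet, and C9-C8 forms. In the same step, C6-C8 drops to a single bond, N2-C6 rises to a double bond, and C9-N7 drops to a double bond. The product is a neutral molecule with a new ring of five atoms. C8 keeps its two hydrogens and now links C6 to C9, and the formal charges on N2 and N7 are gone.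

We have computed 34 reactions of this reaction's class ourselves and counted them into a card (the numbers of one class's reactions, counted together); as drawn, each of them is a 1,5-electrocyclisation of an N-vinyl nitrile imine; they all start from an N-vinyl nitrile imine with phenyl on the nitrile carbon and a group on the vinyl carbon that bears nitrogen. The setting: electronic energy, ωB97M-V/def2-TZVP//B3LYP-D3(BJ)/def2-SVP, the gas phase; a barrier is measured from the minimum at the reactant end of the path. The card's median barrier is 13.3 kcal/mol, and eight of ten of its barriers lie between 11.8 kcal/mol and 14.4 kcal/mol. The card checks itself: one member is left out and estimated by the median of the rest, and so each in turn; the mean miss is 0.8 kcal/mol, and 91% of the members are met within two kcal/mol. For this reaction the estimate, the median of the other members, is 13.3 kcal/mol. Calculated, this reaction's barrier is 13.1 kcal/mol. The range of eight in ten of the card's barriers has this one inside it. The estimate stands 0.2 kcal/mol too high, which is smaller than the 0.8 kcal/mol that the card errs by on the mean. At the saddle point, for C9-C8 eight of ten of the card's reactions have 2.39 Å to 2.45 Å, the card estimates 2.42 Å, and the calculation gives 2.41 Å.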